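`C/[CH:1]=[N:5]\C[CH2:7][O:2]N`

Which of the bonds C7-N5, C1-O2, C7-O2 and C1-N5 have to be made, and which broken, in `C/[CH:1]=[N:5]\C[CH2:7][O:2]N>>C[C@@H:1]([N:5]1C[CH2:7]1)[O:2]N`? A carbon-nitrogen bond forms, a carbon-oxygen bond forms, a carbon-oxygen bond breaks and a carbon-nitrogen double bond becomes a single bond: this pattern the step shares with the other members of its class, steps that start from one molecule, all from a public data set, all recomputed alike. The sorting looks at the changing bonds and at which of them share an atom, at nothing beyond in the molecule; the members hold up to 9 non-hydrogen atoms.

What does the reactant hold at its reacting atoms? It is one open-chain molecule. C1 bears a hydrogen and a methyl group and is double-bonded to N5. N5 carries a chain of two carbons, a methylene carbon and then C7. C7 bears two hydrogens and is bonded to O2, and O2 carries an amino group.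

Which bonds change between these atoms? C7-N5 forms, and C1-O2 forms. C7-O2 breaks, and C1-N5 drops to a single bond.

What do the reacting atoms make at the saddle point? There C1, N5, C7 and O2 form a ring of four atoms.

What is new in the product, `C[C@H:1]([O:2]N)[N:5]1C[CH2:7]1`? The new ring has three members: N5, C7 and the methylene carbon between them. N5 now bears C1 and the two ring carbons. C7 bears N5 in place of O2. C1 bears its hydrogen, its methyl group, N5 and O2, and it is a stereocentre as drawn.

Both barriers are electronic energies in the gas phase, counted from the minimum at the reactant end of the path, on geometries from B3LYP-D3(BJ)/def2-SVP. This step's barrier reads 77.0 kcal/mol at M06-2X/def2-TZVP and 73.6 kcal/mol at ωB97M-V/def2-TZVP, a move by -3.4 kcal/mol. In its class, 74 steps computed alike, the same change comes to -2.6 kcal/mol in the median and to between -3.7 kcal/mol and -1.8 kcal/mol in eight of ten: this step lies inside that span. What carries over to a next step computed alike is the barrier at M06-2X/def2-TZVP plus the class's median, with an allowance of 1.1 kcal/mol, as an estimate of the barrier at ωB97M-V/def2-TZVP: it held in eight of ten or more of these steps. Taken as it is, this step's barrier at M06-2X/def2-TZVP misses the one at ωB97M-V/def2-TZVP by 3.4 kcal/mol; adding the median gives 74.4 kcal/mol and leaves 0.8 kcal/mol: within the allowance. This step is one of the 74 steps counted.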